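I read the drawn structures before anything else. The hydroxy member is `C=[CH:7][OH:4].N/[CH:1]=[CH:2]\O>>C=[CH:7][CH:2](O)[CH:1](N)[OH:4]`. The methyl member is `C=[CH:7][OH:4].C/[CH:2]=[CH:1]\N>>C=[CH:7][C@H:2](C)[C@H:1](N)[OH:4]`. One reactant is common to both: `C=[CH:7][OH:4]`, where C7 carries the hydroxy oxygen O4 and a vinyl methylene end. The varied reactant is `N/[CH:1]=[CH:2]\O` in one case and `C/[CH:2]=[CH:1]\N` in the other. In each, C1 bears the amino group and is double-bonded to C2. The group that varies stands on C2 itself, an atom that takes up a new bond.

I list the bond changes. C2-C7 forms. C1-O4 forms. C7-O4 breaks. The drawn double bond C2-C1 drops to a single bond. The four reacting atoms make a ring of four at the saddle point.

What would one expect from the structures alone? The forecaster reasoned that the nitrogen on C1 pushes electron density toward C2, and that C2 would be the nucleophilic end. The forecaster argued that a hydroxy group on C2 should donate a lone pair and make C2 more nucleophilic (a mistake, since that donation enriches the far carbon, C1), and that its inductive pull should count for less. It reasoned that the hydroxy hydrogen could point toward O4 and steady the transition state, a contact that a methyl group could not offer. The forecaster thought that the methyl group would donate only weakly. The forecaster judged that the two products should be alike in stability, so the difference was expected to arise at the transition state.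

Now I need energies, and a convention: what follows is electronic energy at B3LYP-D3/TZVP in the gas phase wherever nothing else is named, with each barrier counted from the separate reactants, each as the data set optimised it on its own. The energies are the RGD1 data set's own, at B3LYP-D3/TZVP; the set assigned each saddle point to its reaction with a trained classifier and reports no path followed from any of them at a DFT level; bond orders and charges are ours, at B3LYP-D3(BJ)/def2-SVP on the data set's geometries.

On which member: the blind forecast that the hydroxy member would have the lower barrier holds: the barrier in electronic energy at B3LYP-D3/TZVP in the gas phase (above the separate reactants, each as the data set optimised it on its own) for the hydroxy member, 41.0 kcal/mol, is lower than that for the methyl member, 49.3 kcal/mol. The calculation gives the difference directly: the barrier in electronic energy at B3LYP-D3/TZVP in the gas phase (above the separate reactants, each as the data set optimised it on its own) of the hydroxy member lies 8.3 kcal/mol below that of the methyl member. On the size of the gap: the blind forecast of 2.5 kcal/mol for the gap by which the hydroxy member would lie below the other, both barriers taken in electronic energy at B3LYP-D3/TZVP in the gas phase (above the separate reactants, each as the data set optimised it on its own), came out 5.8 kcal/mol too small.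

I turn to the saddle points, and I fix the terms: bond orders are Wiberg bond orders in the IAO basis and charges are IAO charges, at B3LYP-D3(BJ)/def2-SVP on the data set's geometries. The group stands on C2. I ask about C2-C7. For the hydroxy member, C2-C7 is further along than C1-O4 at the transition state of the hydroxy member, and C2-C7 is further along than C7-O4 at the transition state of the hydroxy member. On the two bonds to oxygen there: at the transition state of the hydroxy member, C7-O4 is further along than C1-O4. For the methyl member, C2-C7 is further along than C1-O4 at the transition state of the methyl member, and C2-C7 is further along than C7-O4 at the transition state of the methyl member. Setting the members side by side, the two members are about the same in the share of its change in bond order that C2-C7 has made, the share of its change in bond order that C1-O4 has made, the share of its change in bond order that C7-O4 has made and the charge on C1, all at the transition state. On position, the transition state is central in both members.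

Then the charges on the reacting atoms. At the carbon with the varied group, the charge on C2 at the transition state of the methyl member, -0.12 e, is more negative than that at the transition state of the hydroxy member, 0.08 e. At the migrating oxygen, the charge on O4 at the transition state of the methyl member, -0.66 e, is more positive than that at the transition state of the hydroxy member, -0.70 e. At the carbon it leaves, the charge on C7 at the transition state of the hydroxy member, 0.02 e, is more negative than that at the transition state of the methyl member, 0.05 e.

I finish with the product side: the reaction energy in electronic energy at B3LYP-D3/TZVP in the gas phase (between the molecules of the two sides, each as the data set optimised it on its own) for the methyl member, -21.1 kcal/mol, and that for the hydroxy member, -21.7 kcal/mol, are about the same.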